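The groups on and next to the reacting atoms can be read straight off the drawing: `[H]/N=[C:5](\N)[C:1](=C)/[N:7]=[N:8]\[H]>>[H]/N=[C:5](N)/[N+:7](=[N:8]/[H])[C-:1]=C`. In this step, as in every member of its class, a carbon-nitrogen bond forms and a carbon-carbon bond breaks; the members are steps that start from one molecule, all from two public data sets and recomputed here. The sorting looks at the changing bonds and at which of them share an atom, at nothing beyond in the molecule; the members hold up to 10 non-hydrogen atoms. The reactant is an open chain. C5 carries two nitrogens, an amino group on a single bond and an imine nitrogen with one hydrogen on a double bond, and its third bond goes to C1. C1 has no hydrogen of its own: it carries a methylene end on a double bond, and its two single bonds go to C5 and N7. N7 also bears no hydrogen and is double-bonded to N8, the end of the chain, which bears one hydrogen. C5 and N7 are both attached to C1, and the two atoms that become bonded are therefore neighbours of the same carbon. In this step C5 changes its partner from C1 to N7: C5-C1 breaks and C5-N7 forms. What is new in the product is the link from C5 to N7. N7 now bears C1, C5 and N8 and has a formal positive charge, while C1 bears N7 and the methylene end and has a formal negative charge. The neutral reactant thus gives a product drawn with opposite formal charges on two bonded atoms. Counted from the minimum at the reactant end of the path: electronic energies, gas phase, geometries from B3LYP-D3(BJ)/def2-SVP throughout. The barrier of this step: 76.4 kcal/mol at B3LYP-D3(BJ)/def2-SVP; 80.0 kcal/mol at ωB97M-V/def2-TZVP; the move, +3.6 kcal/mol. Eight of ten of the 297 steps of its class computed alike show a move between -5.2 kcal/mol and +5.7 kcal/mol, with a median of -1.9 kcal/mol: this step lies inside that span. A median move of -1.9 kcal/mol is less than the scatter around it: the allowance counts for more than the median; for a next step of this class computed alike, add the class's median to its barrier at B3LYP-D3(BJ)/def2-SVP and allow 7.6 kcal/mol either way for the barrier at ωB97M-V/def2-TZVP: of the steps counted, eight of ten or more bear that out. Taken as it is, this step's barrier at B3LYP-D3(BJ)/def2-SVP misses the one at ωB97M-V/def2-TZVP by 3.6 kcal/mol; the sum with the median, 74.5 kcal/mol, is 5.5 kcal/mol off, within the allowance; for this one step adding the median widens the miss. This step is itself among the 297 steps counted.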